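`C/[N:8]=[N+:9](\C)[N-:4]C(=O)C(F)(F)F.C[Se][CH:3]=[CH2:6]>>C[Se][C@@H:3]1[N:8](C)[N:9](C)[N:4](C(=O)C(F)(F)F)[CH2:6]1`

`C/[N:8]=[N+:9](\C)[N-:4]C(=O)C(F)(F)F.COC(=O)[CH:3]=[CH2:6]>>COC(=O)[C@H:3]1[N:8](C)[N:9](C)[N:4](C(=O)C(F)(F)F)[CH2:6]1`

One class holds both reactions shown: taken from left to right as drawn, either one is a 1,3-dipolar cycloaddition of an azimine to an alkene.

The two reactions differ at one position: the group on C3 of the alkene is methylseleno in the methylseleno member and methoxycarbonyl in the methoxycarbonyl member. The left-hand side of each reaction holds two molecules. One is the azimine, common to both members, with a chain of three nitrogen atoms. N8 carries a methyl group and is double-bonded to N9; N9 carries a methyl group and a formal positive charge; N4 carries a formal negative charge and the trifluoroacetyl group. The other molecule is the alkene, with C3 as its substituted carbon and C6 as its methylene end. The right-hand side of each reaction holds one molecule, a ring of five atoms, C3, N8, N9, N4 and C6, with no formal charges. It has two bonds that the left-hand side lacks: N8-C3 and N4-C6. N8-N9 drops to a single bond, and C3-C6 drops to a single bond; neither pair of atoms is parted. The changed group sits on C3, an atom whose bonds change, on both sides: on the left on a carbon of the double bond, on the right on a ring carbon bonded to N8 and C6. In the methylseleno member, selenium is the atom attached to C3; in the methoxycarbonyl member, the carbonyl carbon is.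

A reaction energy is, for both members, the difference between the separate, relaxed molecules of the two sides, left-hand side subtracted from right-hand side; a difference of 1.0 kcal/mol or less is too close to call; above that, the lower reaction energy is the more negative or less positive one; reactants and products keep the structures optimised at B3LYP-D3(BJ)/def2-SVP, where their harmonic frequencies are computed as well; neither the level nor the medium changes: each number is a reaction energy at B3LYP-D3(BJ)/def2-SVP in the gas phase; in the free energies the temperature is 298.15 K and each molecule is an ideal gas at 1 atm; both reactions join two molecules into one; the entropy lost with the free motion of two molecules enters only the free energy, with a plus sign. The reaction energies in electronic energy are -45.2 kcal/mol (the methylseleno member) and -43.7 kcal/mol (the methoxycarbonyl member); the difference comes to 1.5 kcal/mol, and the lower value belongs to the methylseleno member. In free energy, -25.6 kcal/mol is computed as the reaction energy of the methylseleno member, -24.4 kcal/mol as that of the methoxycarbonyl member; the difference comes to 1.2 kcal/mol, and the lower value belongs to the methylseleno member. The difference, the methoxycarbonyl member's reaction energy less the methylseleno member's, is what a formal exchange would cost or give: the methoxycarbonyl member's reaction forwards together with the methylseleno member's backwards. On going from electronic energy to free energy the reaction energy of the methylseleno member shifts by +19.6 kcal/mol, the one of the methoxycarbonyl member by +19.3 kcal/mol; the difference between the two changes by 0.3 kcal/mol, from +1.5 kcal/mol to +1.2 kcal/mol. From 214 reactions of this class 289 pairs were formed and counted: 0.6 kcal/mol is the median size of a difference's change, 19.2 kcal/mol that of a reaction energy's shift; in eight pairs out of ten the change is 1.0 kcal/mol or less; for the 224 pairs that can be ranked in electronic energy, the ranking in free energy is the same in 208, reversed in none and too close to call in 16; that count includes this pair. On a further pair from this class, carry the difference in electronic energy over unchanged; eight times out of ten the difference in free energy lies within 1.0 kcal/mol of that; of the 224 ranked pairs the ranking survives in 208; single reaction energies are shifted at least twice as much, 19.2 kcal/mol against 0.6 kcal/mol in the median; the accuracy of the harmonic treatment is not what these counts test. Carried over unchanged, this pair's difference would be off by 0.3 kcal/mol, within the 1.0 kcal/mol allowed; the methylseleno member stays the lower member, in electronic energy and in free energy.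

How often such an estimate holds was counted on some computed cases of the class; for further cases it may hold less often.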